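At the reactant end of the path the ring is still closed and every bond stands as drawn on the left of this scheme: `CC[C@:2]1(C2OCCO2)[CH2:3][C:1](=O)[O:8]1>>CC[C:2](C1OCCO1)=[O:8].O=[C:1]=[CH2:3]`. As drawn, from left to right, this step is a [2+2] cycloreversion of a beta-lactone to a ketene and a carbonyl compound.

Take the reactant, `CC[C@:2]1(C2OCCO2)[CH2:3][C:1](=O)[O:8]1`, atom by atom. Its ring has four atoms: the carbonyl carbon C1, the methylene carbon C3, the carbon C2 and the ring oxygen O8. C1 is bonded to C3 and O8, and it carries a carbonyl oxygen outside the ring; that oxygen has no label and stays on C1 through the whole step. C3 carries two hydrogens and no other group. C2 carries no hydrogen. It bears two groups outside the ring: an ethyl group and a dioxolane ring, a five-membered ring with two oxygens, joined through the carbon that lies between those two oxygens. That carbon bears one hydrogen and stands right next to C2. As drawn, C2 is a stereocentre, and neither product has one.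

Now the bonds. Two bonds break. C3-C2 breaks, which cuts the ring between the methylene carbon and the carbon with the ethyl and dioxolane groups. O8-C1 breaks, which cuts the ring on the opposite side, between the ring oxygen and the carbonyl carbon. The two remaining ring bonds stay as links: C3-C1 rises to a double bond, and C2-O8 rises to a double bond. No two atoms become bonded that were apart in the reactant.

The ring thus splits into two fragments. C1 and C3 leave as ketene, `[CH2:3]=[C:1]=O`, with the old carbonyl oxygen on C1 and the two hydrogens on C3. C2 and O8 stay with the ethyl and dioxolane groups and become the ketone `CCC(=O)C1OCCO1`, whose carbonyl oxygen is the former ring oxygen. The ketone's carbonyl carbon has the ethyl group on one side and the dioxolane ring on the other. One molecule goes in at this end of the path and two come out at the other.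

Counted from the minimum at the reactant end of the path, the energies are electronic, at B3LYP-D3(BJ)/def2-SVP in the gas phase; how far a bond has come is measured by the share made of its change in Wiberg bond order from end to end of the path. 52.2 kcal/mol is the barrier, +23.4 kcal/mol the reaction energy. At the saddle point C3-C2 measures 2.33 Å (bond order 0.30) and O8-C1 measures 1.71 Å (bond order 0.51). There the two breaking bonds have come 60% of their way on the mean; in its class, 143 steps computed alike, the median is 62% and eight of ten lie between 55% and 68%: this step lies inside that span. Halved at the median of their reaction energies, +25.4 kcal/mol, these steps show a median of 57% at the saddle points of the less uphill half and of 65% in the other half: in this class the bonds have come less far at the saddle points of the less uphill steps; this step is of the less uphill half. Its class beside two others computed alike, in the order of their median reaction energies; each gives that median and the median of how far the bonds have come at the saddle points: an addition of a singlet carbene to an alkyne (a cyclopropene forms), 45 steps: -66.8 kcal/mol, 26%; a propargyl Claisen-type [3,3]-sigmatropic rearrangement to an allene, 120 steps: -24.9 kcal/mol, 38%; this step's class, 143 steps: +25.4 kcal/mol, 62%. Within 7 points of the median of this step's class: there lie eight of ten or more of its steps, and so much a next step of the class has to allow for; less far the less uphill that next step is.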